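In the reaction `CS[C:5](=[S:1])[O:6][CH2:8][C@@H:4](C)C(F)(F)F>>CS[C:5]([SH:1])=[O:6].C[C:4](C(F)(F)F)=[CH2:8]`, H4-S1 forms, H4-C4 breaks and C8-O6 breaks. As drawn, from left to right, this step is a Chugaev elimination.

The reactant `CS[C:5](=[S:1])[O:6][CH2:8][C@@H:4](C)C(F)(F)F` is an open chain with two parts joined at O6. On one side stands C5, a thiocarbonyl carbon: it carries S1 by a double bond, O6 by a single bond, and a further sulfur atom that bears a methyl group. On the other side O6 is bonded to C8, a methylene carbon, and C8 is bonded to C4. C4 is the stereocentre of the molecule, with four different substituents: H4, a methyl group, a trifluoromethyl group and C8. The hydrogen that moves starts on C4, and S1, the atom that receives it, stands four bonds from C4 along the chain through C8, O6 and C5. At the saddle point the reacting atoms form a ring of six atoms: S1, C5, O6, C8, C4 and H4.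

C4-C8 rises to a double bond in `[CH2:8]=[C:4](C)C(F)(F)F`, whose methylene end is C8 and whose other alkene carbon, C4, bears the methyl and trifluoromethyl groups and is no longer a stereocentre. O6-C5 rises to a double bond and C5-S1 drops to a single bond in `CS[C:5](=[O:6])[SH:1]`, where S1 now bears the former H4 and C5 still bears the sulfur with its methyl group.

Electronic energies in the gas phase, barriers from the reactant at its lowest located minimum; both levels on geometries from B3LYP-D3(BJ)/def2-SVP. Between B3LYP/def2-SVP and B3LYP-D3(BJ)/def2-SVP this step's barrier moves by -0.4 kcal/mol: from 41.0 kcal/mol to 40.6 kcal/mol. Of its class 94 steps are computed alike: for them that move has a median of -0.5 kcal/mol, and eight of ten lie between -1.6 kcal/mol and +0.8 kcal/mol: this step lies inside that span. Between B3LYP/def2-SVP and B3LYP-D3(BJ)/def2-SVP the class's median move is small, -0.5 kcal/mol: on a next step of this class computed alike it is the allowance that counts: 1.3 kcal/mol around the barrier at B3LYP/def2-SVP with the median added, as in eight of ten or more of these steps. On this step itself 41.0 kcal/mol with the median added gives 40.5 kcal/mol, 0.1 kcal/mol from the 40.6 kcal/mol at B3LYP-D3(BJ)/def2-SVP: within that allowance; taken as it is, the barrier at B3LYP/def2-SVP misses that at B3LYP-D3(BJ)/def2-SVP by 0.4 kcal/mol; this step is itself among the 94 steps counted.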